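`N#CC[N:5]=[N+:8]=[N-:1].COC(=O)C[C:2]#[CH:4]>>COC(=O)C[c:2]1[n:1][n:8][n:5](CC#N)[cH:4]1`

`Fc1c(F)c(F)c([N:5]=[N+:8]=[N-:1])c(F)c1F.COC(=O)C[C:2]#[CH:4]>>COC(=O)C[c:2]1[n:1][n:8][n:5](-c2c(F)c(F)c(F)c(F)c2F)[cH:4]1`

The two reactions shown share their class: either one, taken from left to right as drawn, is a 1,3-dipolar cycloaddition of an azide to an alkyne.

Both reactions start from the same alkyne, `[CH:4]#[C:2]CC(=O)OC`: its terminal carbon C4 bears hydrogen, and its inner carbon C2 bears a methylene group that leads to the methyl ester. The other molecule on the left-hand side is an organic azide, a chain of three nitrogen atoms N5, N8 and N1, substituted at N5, with a formal positive charge on N8 and a formal negative charge on N1. In the cyanomethyl member the azide is `N#CC[N:5]=[N+:8]=[N-:1]`; in the pentafluorophenyl member it is `[N-:1]=[N+:8]=[N:5]c1c(F)c(F)c(F)c(F)c1F`. The right-hand side of each reaction is one neutral molecule with a five-membered ring of three nitrogen atoms and two carbon atoms: `COC(=O)C[c:2]1[cH:4][n:5](CC#N)[n:8][n:1]1` in the cyanomethyl member and `COC(=O)C[c:2]1[cH:4][n:5](-c2c(F)c(F)c(F)c(F)c2F)[n:8][n:1]1` in the pentafluorophenyl member. In both reactions N5-C4 forms and N1-C2 forms, and the ring runs N5, N8, N1, C2, C4. No connection between atoms is gone: C4 and C2 stay joined, as do N8 and N1, now within the ring, where the left-hand side draws a triple bond and a double bond. The one group that is changed is the substituent on N5: a cyanomethyl group, attached through its methylene carbon, in the cyanomethyl member, and a pentafluorophenyl group, attached through a ring carbon, in the pentafluorophenyl member. On both sides of each reaction this group sits directly on N5, an atom whose bonds change. On the right-hand side it stands next to C4 and further off from N1-C2, with N8 between N5 and N1.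

The level B3LYP-D3(BJ)/def2-SVP and electronic energy are common to the four reaction energies; structures are not part of the comparison: reactants and products are the gas-phase ones in both media; both reaction energies are defined alike: the difference between the separate, relaxed molecules of the two sides, with the left-hand side subtracted; two reaction energies within 1.0 kcal/mol of each other are too close to call; otherwise the more negative one is named as the lower.

In the gas phase the reaction energy of the cyanomethyl member is -77.5 kcal/mol and that of the pentafluorophenyl member -72.9 kcal/mol, so that the cyanomethyl member lies 4.6 kcal/mol lower.

In a conductor-like polarizable continuum model of toluene, -76.9 kcal/mol is computed as the reaction energy of the cyanomethyl member, -72.4 kcal/mol as that of the pentafluorophenyl member; the difference comes to 4.5 kcal/mol, and the lower value belongs to the cyanomethyl member.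

The difference, the pentafluorophenyl member's reaction energy less the cyanomethyl member's, is itself a reaction energy: that of a formal exchange, the pentafluorophenyl member's reaction run forwards and the cyanomethyl member's run backwards.

The shifts from the gas phase to the conductor-like model of toluene are +0.6 kcal/mol (the cyanomethyl member) and +0.5 kcal/mol (the pentafluorophenyl member); with its sign, the difference is +4.6 kcal/mol before and +4.5 kcal/mol after the change, 0.1 kcal/mol apart.

In this class, where 697 pairs of 504 reactions are counted, a pair's difference changes by a median of 0.2 kcal/mol, against 0.6 kcal/mol for a reaction energy alone, both as sizes; in eight pairs out of ten the change is 0.6 kcal/mol or less; of 438 pairs with a lower member in the gas phase, that member is still the lower in the conductor-like model of toluene in 394, the other one in none, and the call is too close in 44; this pair is one of the pairs counted for the class.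

If a pair is a new one of this class, the difference in the conductor-like model of toluene can be put equal to the one in the gas phase, a rule that is off by 0.6 kcal/mol or less eight times out of ten; the lower member stays the lower in 394 of 438 pairs that can be ranked; for a single reaction energy the median shift is 0.6 kcal/mol: at least twice a difference's 0.2 kcal/mol; agreement between the two settings is counted; the accuracy of the continuum model is a separate matter.

Held against that rule, this pair's difference changes by 0.1 kcal/mol, within the rule's 0.6 kcal/mol; and the cyanomethyl member keeps the lower reaction energy from the gas phase to the conductor-like model of toluene.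

How often such an estimate holds was counted on some computed cases of the class; for further cases it may hold less often.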